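What sits on and next to the reacting atoms in `[Cl:4][C:5][Cl:1].CC(C)C(C)(C)[C:9]#[CH:6]>>CC(C)C(C)(C)[C:9]1=[CH:6][C@:5]1([Cl:4])[Cl:1]`? C5 carries two chlorine atoms, Cl1 and Cl4, and no other substituent. C6 carries one hydrogen. C9 carries a carbon that has no hydrogen and bears two methyl groups and an isopropyl group.

As drawn, from left to right, this step is an addition of a singlet carbene to an alkyne (a cyclopropene forms).

What are the two molecules on the left? One is dichlorocarbene, a carbon with two neighbours, both of them chlorine. The other is a terminal alkyne, with C6 at the open end of its triple bond and C9 at the inner end. Its two alkyne carbons carry different groups: a hydrogen at one end and a branched alkyl group at the other.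

What stands on the right? A single molecule, a cyclopropene. Its ring holds three carbon atoms.

Which bonds are new, and which are gone? C5-C6 forms and C5-C9 forms, both to the same carbon, C5. No bond breaks as drawn. C6-C9, triple on the left, is drawn double on the right. C5, with two neighbours on the left, has four on the right: Cl1, Cl4, C6 and C9.

All energies are electronic energies in the gas phase; a reaction energy is the difference between the separate, relaxed molecules of the two sides; one set of geometries, optimised at B3LYP-D3(BJ)/def2-SVP, serves both levels.

The reaction energy of this step is -75.5 kcal/mol at B3LYP-D3(BJ)/def2-SVP, -65.5 kcal/mol at B3LYP-D3(BJ)/def2-TZVP: a shift of +10.0 kcal/mol.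

In this class, with 239 steps counted, the shift has its median at +8.1 kcal/mol; +6.8 kcal/mol to +9.2 kcal/mol holds eight of ten; this step, one of those counted, lies over that span.

For a further step in this class, the class's rule gives its reaction energy at B3LYP-D3(BJ)/def2-TZVP as the one at B3LYP-D3(BJ)/def2-SVP plus 8.1 kcal/mol, give or take 1.3 kcal/mol, as far as that span reaches from the median; the margin is on the shift between the two levels alone, not on how accurate either level is.

For this step the rule yields -75.5 kcal/mol plus 8.1 kcal/mol, that is -67.4 kcal/mol; the value computed at B3LYP-D3(BJ)/def2-TZVP is -65.5 kcal/mol, 1.9 kcal/mol away, outside the margin.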